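We begin at the reactant end of the path, where every bond of the molecule stands as drawn. Take the whole step in front of you: `C[C@@:6]12C[C@H](C=O)[C@@H:1]([N:3]=[N:2]1)[N:9]=[N:4]2>>C[C:6]1=[N:2][N:3]=[CH:1][C@@H](C=O)C1.[N:9]#[N:4]`. The step drawn here, read from left to right, is a retro-Diels-Alder loss of dinitrogen from the bicyclic adduct of an azine and an alkene.

What is the reactant? Read the labels of `C[C@:6]12C[C@H](C=O)[C@H:1]([N:9]=[N:4]1)[N:3]=[N:2]2` and you find a cage of eight ring atoms. It has two bridgehead carbons, C6 and C1, joined by three bridges of two atoms each. One bridge runs from C6 through N2 and N3 to C1, with a double bond between the two nitrogens. A second runs from C6 through N4 and N9 to C1, again with a nitrogen-nitrogen double bond. The third is all carbon: a methylene group on C6, then a carbon bearing an aldehyde group, and that carbon is bonded to C1. Any two bridges close a six-membered ring, so the molecule holds three such rings.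

What sits on the two bridgeheads? C6 carries a methyl group and has no hydrogen, while C1 carries one hydrogen. Next to C1 stands the carbon with the aldehyde group. Next to C6 stands the methylene group.

Which bonds have to change? Two bonds break, C6-N4 and N9-C1, and the drawing joins no pair of atoms that were apart in the reactant. Once both are broken, N4 and N9 are free of the cage as dinitrogen, `N#N`, and the double bond between them is drawn triple. In what stays behind, C6-N2 rises to a double bond, C1-N3 rises to a double bond, and N3-N2 drops to a single bond.

What do you hold at the product end? You hold `C[C:6]1=[N:2][N:3]=[CH:1][C@@H](C=O)C1`, a single six-membered ring made of C6, N2, N3, C1, the carbon with the aldehyde group and the methylene group. The methyl group is still on C6, and the hydrogen is still on C1.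

So where on the path does the saddle point lie for these two breaking bonds, and does this step go with its class?

At B3LYP-D3(BJ)/def2-SVP in the gas phase: electronic energies, counted from the minimum at the reactant end of the path; a bond's progress is the share made of its change in Wiberg bond order between the path's two ends. 9.4 kcal/mol up to the saddle point, -36.6 kcal/mol from end to end of the path. At the saddle point C6-N4 measures 1.81 Å (bond order 0.55) and N9-C1 measures 1.80 Å (bond order 0.58). On the mean the two breaking bonds have come 42% of their way at the saddle point; the 376 steps of its class computed alike show a median of 39%, eight of ten between 36% and 42%: this step lies at the upper edge of that span, within a point of its end. Of these steps the half with a reaction energy of -35.3 kcal/mol or under has its saddle points at a median of 38%, the other half at 39%: within a point of each other: in this class the two halves do not part; this step is of the more downhill half. Beside two other classes computed alike, from the most downhill on, each with its median reaction energy and the median of how far the bonds have come at its saddle points: this step's class, 376 steps: -35.3 kcal/mol, 39%; a 1,3-dipolar cycloaddition of a diazo compound to a nitrile, 61 steps: -9.4 kcal/mol, 33%; a [2,3] rearrangement of an allyl sulfinate to an allyl sulfone, 38 steps: +3.2 kcal/mol, 46%. Within 3 points of the median of this step's class: there lie eight of ten or more of its steps, and so much a next step of the class has to allow for. At the more reliable ωB97M-V/def2-TZVP the median reaction energy for the [2,3] rearrangement of an allyl sulfinate to an allyl sulfone would be about -11 kcal/mol in place of +3.2 kcal/mol, so over half of the steps counted for it are downhill, not uphill.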